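The first molecule, `CC(C)(C)[C:5]#[N+:1][CH2-:3]`, carries a tert-butyl group on C5. C5 is joined by a triple bond to N1, which bears a formal positive charge, and N1 is joined to C3, a methylene end with a formal negative charge. The second molecule, `Br[C:8]#[CH:6]`, is an alkyne: C8 bears the bromine atom and C6 bears a hydrogen atom. C3 and C5 stand at the two ends of a three-atom chain, and each must bond to one carbon of the triple bond. Two ways of joining the molecules exist. One is the substituted carbon at substituted carbon path, `CC(C)(C)[C:5]#[N+:1][CH2-:3].Br[C:8]#[CH:6]>>CC(C)(C)[C:5]1=[N:1][CH2:3][CH:6]=[C:8]1Br`. Here C5-C8 and C3-C6 form, the carbon bearing the tert-butyl group becomes bonded to the carbon bearing bromine, and the product is `CC(C)(C)C1=NCC=C1Br`. The other is the substituted carbon at unsubstituted carbon path, `CC(C)(C)[C:5]#[N+:1][CH2-:3].Br[C:8]#[CH:6]>>CC(C)(C)[C:5]1=[N:1][CH2:3][C:8](Br)=[CH:6]1`. Here C5-C6 and C3-C8 form, the bromine atom ends up on the ring carbon bonded to the methylene C3, and the product is `CC(C)(C)[C:5]1=[N:1][CH2:3][C:8](Br)=[CH:6]1`. Each product is a five-membered ring holding one nitrogen atom, and in each the triple bond between C6 and C8 has become a double bond, as has the one between C5 and N1.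

From the structures alone, the forecaster reasoned that the dipole would donate electrons into the empty orbital of the alkyne. It reasoned that C3 would carry the largest share of the filled orbital and would make the decisive contact. The forecaster thought, probably mistakenly, that the lone pairs of bromine would push electron density onto C8 and would shift the acceptor character of the triple bond toward C6; such donation usually enriches the far carbon, C6, instead. The forecaster expected that C3 would bond to C6 and that C5 would bond to C8. On the alternative path, C3 would attack the carbon that the forecaster took to be made richer in electrons by bromine, and that should raise its barrier. The forecaster expected that the substituted carbon at substituted carbon path would have the lower barrier.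

Energies are given in electronic energy at ωB97M-V/def2-TZVP//B3LYP-D3(BJ)/def2-SVP in the gas phase and a barrier is counted from the separated molecules, unless something else is named. The blind forecast that the substituted carbon at substituted carbon path would have the lower barrier does not hold: the barrier in electronic energy above the separated molecules at ωB97M-V/def2-TZVP//B3LYP-D3(BJ)/def2-SVP in the gas phase on the substituted carbon at substituted carbon path, 5.7 kcal/mol, and that on the substituted carbon at unsubstituted carbon path, 6.4 kcal/mol, are about the same. Put as a single gap, the barrier in electronic energy above the separated molecules at ωB97M-V/def2-TZVP//B3LYP-D3(BJ)/def2-SVP in the gas phase of the substituted carbon at unsubstituted carbon path and that of the substituted carbon at substituted carbon path lie 0.7 kcal/mol apart, which counts as about the same. The substituted carbon at substituted carbon path and the substituted carbon at unsubstituted carbon path lie too close to name a winner.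

The next question concerns the two transition states themselves: how far has each bond come there, and how is charge spread over the reacting carbons? By bond order is meant the Wiberg bond order in the IAO basis, by charge the IAO charge, at B3LYP-D3(BJ)/def2-SVP. Along the reaction coordinate, the transition state is early in both paths. The two paths are about the same in the mean share of their change in bond order that the two forming bonds have made, the charge on C5 and the charge on C3, all at the transition state. What remains to compare is the pairing of the forming bonds inside each path. C5-C8 and C3-C6 are about equally far along at the transition state of the substituted carbon at substituted carbon path, and at the transition state of the substituted carbon at unsubstituted carbon path, C3-C8 and C5-C6 are about equally far along. Across the pair, the synchronicity at the transition state of the substituted carbon at unsubstituted carbon path, 0.91, is smaller than that at the transition state of the substituted carbon at substituted carbon path, 0.97.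

The two alkyne carbons are where the paths part, and their charges are the remaining contrast. In the calculation, one transition state carries a charge of -0.19 e on C8 at the transition state of the substituted carbon at substituted carbon path and a charge of -0.25 e on C6. The other carries a charge of -0.23 e on C6 at the transition state of the substituted carbon at unsubstituted carbon path and a charge of -0.21 e on C8.

Beyond the transition states lie the two ring products, each reached from the same separated molecules. The reaction energy in electronic energy between the separate, relaxed molecules of the two sides at ωB97M-V/def2-TZVP//B3LYP-D3(BJ)/def2-SVP in the gas phase on the substituted carbon at substituted carbon path, -102.1 kcal/mol, is higher than that on the substituted carbon at unsubstituted carbon path, -103.9 kcal/mol. One further pair of barriers remains to be set beside those above. The barrier in electronic energy above the separated molecules at B3LYP-D3(BJ)/def2-SVP in the gas phase on the substituted carbon at substituted carbon path, 2.7 kcal/mol, is lower than that on the substituted carbon at unsubstituted carbon path, 3.9 kcal/mol.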